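`C[C:9]#[C:2]C.CCC[S:3][OH:4]`

Two bonds have to be made, C9-H4 and C2-S3, and one has to be broken, O4-H4, in the reaction `C[C:9]#[C:2]C.CCC[S:3][OH:4]>>CCC[S@:3](/[C:2](C)=[CH:9]/C)=[O:4]`. The step drawn here, read from left to right, is a syn addition of a sulfenic acid to an alkyne over five centres, giving the vinyl sulfoxide. The alkyne `C[C:9]#[C:2]C` is symmetric as drawn: C2 and C9 are joined by a triple bond, and each of them bears one methyl group. In the sulfenic acid `CCC[S:3][OH:4]`, S3 bears a propyl chain and O4, and O4 bears H4. The new bonds appear in the product `C/[CH:9]=[C:2](\C)[S@:3](=[O:4])CCC`: C2 bears S3 beside its methyl group, C9 bears the former H4 beside its methyl group, and C9-C2 is now drawn as a double bond. S3 bears the propyl chain, C2 and O4, its link to oxygen is drawn double, and it is drawn as a stereocentre. S3 and H4 stand on one side of the double bond, and the two methyl groups stand together on the other. The class here is one where two molecules meet at the saddle point; the barriers stand above the separated molecules, and B3LYP-D3(BJ)/def2-SVP supplied energies, geometries and harmonic frequencies, for ideal gases at 298.15 K, 1 atm each. From electronic to Gibbs free energy a barrier adds three changes: zero-point energy, thermal enthalpy, and entropy times minus the temperature. This step shows 11.2 kcal/mol as electronic barrier and 21.9 kcal/mol in free energy, hence a correction of +10.7 kcal/mol. Taken alone the entropy term amounts to +12.9 kcal/mol; joining two freely moving molecules into one unit at the saddle point trades translation and rotation for vibration. The corrections of 338 counted steps of the class have a median of +10.7 kcal/mol; four fifths lie from +9.4 kcal/mol to +12.2 kcal/mol; the step told here lies inside that range. To estimate a further step of this class, add 10.7 kcal/mol to its electronic barrier and expect to be within 1.5 kcal/mol, as for at least four in five counted steps. Here: 21.9 kcal/mol by the sum, 21.9 kcal/mol by the calculation: 0.0 kcal/mol apart, inside the margin.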